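Exam question: follow the step below from the reactant end to the product end and state where its transition state lies, how high its barrier is and what reaction energy it carries.

At the reactant end the two partners are separate molecules, `CC(C)/[CH:8]=[S+:6]/[O-:5]` and `CCOC(=O)C[C:2]#[CH:3]`, and every bond still stands as drawn there. In the molecule with sulfur, C8 bears an isopropyl group and one hydrogen and is doubly bonded to S6; S6 carries a formal positive charge and is bonded to O5, which carries a formal negative charge. In the other molecule, C2 and C3 are joined by a triple bond; C3 is the terminal carbon with its hydrogen, and C2 bears the methylene group of the ethyl ester chain. The step as drawn is `CC(C)/[CH:8]=[S+:6]/[O-:5].CCOC(=O)C[C:2]#[CH:3]>>CCOC(=O)C[C:2]1=[CH:3][O:5][S:6][C@H:8]1C(C)C`. The step drawn here, read from left to right, is a 1,3-dipolar cycloaddition of a sulfine (a thiocarbonyl oxide) to an alkyne.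

Two bonds form, C8-C2 and O5-C3. On the product side C8-S6 is drawn as a single bond and C2-C3 as a double bond. The drawn product is a five-membered ring of C2, C3, O5, S6 and C8, with the isopropyl group on C8 and the ester chain on C2.

Throughout, energies are given in electronic energy at B3LYP-D3(BJ)/def2-SVP in the gas phase, unless something else is named, and a barrier is counted from the complex of the two partners. For the bonds, bond orders are Wiberg bond orders in the IAO basis. The pairs to look at are C8 with C2 and O5 with C3. At 4% of the stretch of the path in which the bonds change the electronic energy at B3LYP-D3(BJ)/def2-SVP in the gas phase is 11.8 kcal/mol above the complex of the two partners, with C8-C2 at 2.65 Å (bond order 0.07), O5-C3 at 2.40 Å (0.09). C8 and O5 come from the sulfine, C2 and C3 from the alkyne.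

Where does the transition state lie? The transition state lies at 38% of the stretch of the path in which the bonds change. The same two pairs, C8 with C2 and O5 with C3, are the ones to read there. At 38% of the stretch of the path in which the bonds change the electronic energy at B3LYP-D3(BJ)/def2-SVP in the gas phase is 20.9 kcal/mol above the complex of the two partners, with C8-C2 at 2.29 Å (bond order 0.33), O5-C3 at 2.05 Å (0.35).

How high is the barrier of the step? The calculation gives a barrier in electronic energy above the complex of the two partners at B3LYP-D3(BJ)/def2-SVP in the gas phase that comes to 20.9 kcal/mol. Beside it stands a barrier in electronic energy above the complex of the two partners at ωB97M-V/def2-TZVP//B3LYP-D3(BJ)/def2-SVP in the gas phase that comes to 27.8 kcal/mol.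

How far have the bond changes come at this saddle point? Judged by how far the bond changes have come at the transition state, 31% on average (under 40% early, over 60% late), the transition state is early; the per cent of the stretch says where it lies on the way, which is another measure. Along the path the bonds change in one stage.

The point at 38% of the stretch of the path in which the bonds change is not the path's end: its energy stands 77.7 kcal/mol above the minimum at the product end of the path. The step has a -56.8 kcal/mol reaction energy in electronic energy between the minima at the two ends of the path at B3LYP-D3(BJ)/def2-SVP in the gas phase. A basis as small as def2-SVP describes oxidised sulfur poorly. B3LYP-D3(BJ)/def2-SVP puts this step's reaction energy too low: on the same geometries ωB97M-V/def2-TZVP gives -47.1 kcal/mol.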